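Selenium stands directly on the reacting carbon in the step as drawn, `CCC[C@@H:6]([CH3:2])[Se@@:7](C)=[O:8]>>CCC[CH:6]=[CH2:2].C[Se:7][OH:8]`. As drawn, from left to right, this step is a selenoxide syn elimination. The reactant `CCC[C@@H:6]([CH3:2])[Se@@:7](C)=[O:8]` is a single open-chain molecule with no ring. C6 is a secondary carbon: it bears one hydrogen, a propyl chain, the methyl carbon C2 and the selenium atom Se7. Se7 bears C6, a second methyl group and the oxygen atom O8, which is drawn with a double bond to selenium and has no other partner. Both C6 and Se7 are drawn as stereocentres. C2 carries three hydrogens, and H2 is one of them. C2 is thus the neighbour of the carbon that holds selenium, and the hydrogen that moves passes from this neighbouring carbon to the oxygen on selenium. Two bonds break in this step: H2-C2 and C6-Se7. One bond forms: H2-O8. C2-C6 rises to a double bond. The drawn structures also show the selenium-oxygen bond as double on the left and single on the right. The propyl chain and the methyl group on selenium take part in none of these changes. The products are the alkene `[CH2:2]=[CH:6]CCC`, whose new double bond joins the methylene end C2 to C6, and the selenenic acid `C[Se:7][OH:8]`, in which O8 now bears the former H2 and Se7 is left with its methyl group and oxygen. C6 is no longer a stereocentre in the alkene. Electronic energies in the gas phase, barriers from the reactant at its lowest located minimum; both levels on geometries from B3LYP-D3(BJ)/def2-SVP. From B3LYP-D3(BJ)/def2-SVP to ωB97M-V/def2-TZVP this step's barrier goes from 18.1 kcal/mol to 25.2 kcal/mol: by +7.1 kcal/mol. Of its class 35 steps are computed alike: for them that move has a median of +7.7 kcal/mol, and eight of ten lie between +6.2 kcal/mol and +8.5 kcal/mol: this step lies inside that span. In eight of ten or more of these steps the class's median, added to the barrier at B3LYP-D3(BJ)/def2-SVP, gave the barrier at ωB97M-V/def2-TZVP to within 1.5 kcal/mol: on a next step of the class computed alike allow for that much. This step's own sum, 25.8 kcal/mol, misses its barrier at ωB97M-V/def2-TZVP by 0.6 kcal/mol: within the allowance; with nothing added the two barriers lie 7.1 kcal/mol apart; this step is one of the 35 steps counted.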